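`C[C@H:4]1[CH:1]=[C:3](C2OCCO2)[CH2:5][N:2]=[N:8]1`

The bonds to look at are C4-N8, C5-N2, C4-C1, C3-C5, C1-C3 and N2-N8, in this reaction: `C[C@H:4]1[CH:1]=[C:3](C2OCCO2)[CH2:5][N:2]=[N:8]1>>C/[CH:4]=[CH:1]/[C:3](C1OCCO1)=[CH2:5].[N:2]#[N:8]`. As drawn, from left to right, this step is a retro-Diels-Alder loss of dinitrogen from a 3,6-dihydropyridazine to a diene.

The reactant `C[C@H:4]1[CH:1]=[C:3](C2OCCO2)[CH2:5][N:2]=[N:8]1` is a six-membered ring, read round as C4, C1, C3, C5, N2, N8. As drawn it holds two double bonds, C1-C3 between two carbons and N2-N8 between the two nitrogens. C4 and C5 are the two saturated ring carbons, and each is joined to one nitrogen: C4 to N8, C5 to N2. C4 is a stereocentre and carries a methyl group and one hydrogen. C5 is a plain methylene, and C1 carries one hydrogen. C3 carries the one other substituent, a dioxolane ring, which is an acetal attached through the carbon standing between its two oxygens.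

C4-N8 breaks and C5-N2 breaks, and no bond forms between atoms that were apart. The two nitrogens leave as one molecule, `[N:2]#[N:8]`, with N2-N8 now a triple bond. C4-C1 rises to a double bond, C3-C5 rises to a double bond, and C1-C3 drops to a single bond. What remains of the ring is the open-chain diene `[CH2:5]=[C:3](/[CH:1]=[CH:4]/C)C1OCCO1`. In it C4 bears the methyl group and one hydrogen on a double bond drawn trans, C5 is a terminal methylene, and C3 bears the acetal ring at an inner position of the diene.

Geometries from B3LYP-D3(BJ)/def2-SVP; on them electronic energies in the gas phase, barriers from the reactant at its lowest located minimum. This step's barrier is 8.8 kcal/mol at B3LYP-D3(BJ)/def2-SVP and 7.9 kcal/mol at B3LYP-D3(BJ)/def2-TZVP: it moves by -0.9 kcal/mol. Of its class 326 steps are computed alike: for them that move has a median of -1.7 kcal/mol, and eight of ten lie between -2.0 kcal/mol and -1.2 kcal/mol: this step lies over the upper end of that span. A next step of this class computed alike: its barrier at B3LYP-D3(BJ)/def2-SVP plus the class's median, give or take 0.5 kcal/mol, is what to expect at B3LYP-D3(BJ)/def2-TZVP: it held in eight of ten or more of these steps. For this step the sum did not come within the allowance: 7.1 kcal/mol, 0.8 kcal/mol from its barrier at B3LYP-D3(BJ)/def2-TZVP.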